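`CC[C:4]#[N+:5][O-:3].CO[C:6]#[C:7]C`

What happens to this cycloaddition when the ethyl group on C4 is replaced by a 2-chlorophenyl group?

Begin with the ring of five atoms in which the bonds change: C4, N5 and O3 come from `CC[C:4]#[N+:5][O-:3]`, and C6 and C7 come from `CO[C:6]#[C:7]C`. The reaction as drawn is `CC[C:4]#[N+:5][O-:3].CO[C:6]#[C:7]C>>CC[c:4]1[n:5][o:3][c:7](C)[c:6]1OC`. C4 is joined to C6 and O3 is joined to C7, so a ring closes. The second member is the same reaction with `Clc1ccccc1[C:4]#[N+:5][O-:3]` in place of `CC[C:4]#[N+:5][O-:3]`. The ethyl group and the 2-chlorophenyl group each stand directly on C4, a ring atom that gains a bond.

That leaves two open questions. How high is the barrier in each member? And what does each transition state look like at the new bonds and the atoms around them?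

Let us take the energy question now. Energies are given in electronic energy at ωB97M-V/def2-TZVP//B3LYP-D3(BJ)/def2-SVP in the gas phase and a barrier is counted from the separated molecules, unless something else is named. In the calculation, from the 2-chlorophenyl member to the ethyl member the barrier in electronic energy above the separated molecules at ωB97M-V/def2-TZVP//B3LYP-D3(BJ)/def2-SVP in the gas phase goes down by 1.1 kcal/mol, from 16.2 kcal/mol to 15.1 kcal/mol.

Now the transition states. Bond orders are Wiberg bond orders in the IAO basis and charges are IAO charges, at B3LYP-D3(BJ)/def2-SVP. The new group stands on C4, and the bond to ask about next is C4-C6. How far has it come in each member, and how far has O3-C7 come at the other end of the ring? As for the place on the path, the transition state is early in both members. Setting the two members side by side, the two members are about the same in the mean share of their change in bond order that the two forming bonds have made, the charge on C4, the charge on C6, the charge on C7 and the synchronicity, all at the transition state.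

One reacting atom is still open: O3, which is two bonds from C4 through N5. At this oxygen, the charge on O3 at the transition state of the ethyl member, -0.33 e, is more negative than that at the transition state of the 2-chlorophenyl member, -0.30 e.

Where does the step end? The products are `CCc1noc(C)c1OC` and `COc1c(-c2ccccc2Cl)noc1C`, and for this pair the reaction energy in electronic energy between the separate, relaxed molecules of the two sides at ωB97M-V/def2-TZVP//B3LYP-D3(BJ)/def2-SVP in the gas phase for the 2-chlorophenyl member, -87.5 kcal/mol, and that for the ethyl member, -87.8 kcal/mol, are about the same.

Finally, how do the barriers look at the level used for the geometries? There, the barrier in electronic energy above the separated molecules at B3LYP-D3(BJ)/def2-SVP in the gas phase for the ethyl member, 10.5 kcal/mol, is lower than that for the 2-chlorophenyl member, 12.0 kcal/mol.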